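Notes to self on this cycloaddition, starting from the drawings. The full step is `CC(=O)[N-:7][N+:2](C)=[CH2:8].COC[C:3]#[CH:4]>>COC[C:3]1=[CH:4][CH2:8][N:2](C)[N:7]1C(C)=O`. To fix the names: partner A is `[CH2:8]=[N+:2](C)[N-:7]C(C)=O`, which bears N2, N7 and C8, and partner B is `[CH:4]#[C:3]COC`, which bears C3 and C4. In partner A the methylene carbon C8 is doubly bonded to the cationic N2, which carries a methyl group and is joined to the anionic N7. N7 in turn carries an acetyl group. In partner B the triple bond runs from the terminal C4, which has one hydrogen, to the internal C3, which carries a methoxymethyl group.

What has to happen: C8-C4 forms and N7-C3 forms, so a five-membered ring closes. C8-N2 drops to a single bond. The triple bond of partner B is drawn as a double bond in the product `COCC1=CCN(C)N1C(C)=O`.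

What would one expect with only the drawings in hand? The forecaster reasoned that the acetyl group spreads out the negative charge on N7 and should make partner A react less readily. It thought that the methoxymethyl group does nothing much for the alkyne, so the climb was expected to be neither trivial nor prohibitive. On geometry, the forecaster argued that C8 and C4 are both unsubstituted ends and should overlap best. N7 and C3 each carry a substituent, so their contact was expected to stay the longer one. The forecaster concluded that the carbon-carbon bond would be the more developed of the pair at the saddle point.

Now the optimised saddle point itself, which has C8-C4 at 2.16 Å and N7-C3 at 2.42 Å at the transition state. For the carbon-carbon contact, the forecast of 2.18 Å for C8-C4 is 0.02 Å longer than the calculated value and counts as a hit. The forecast of 2.40 Å for N7-C3 is 0.02 Å shorter than the calculated value and counts as a hit.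

How far has each contact come as a bond? A convention is needed here: by bond order is meant the Wiberg bond order in the IAO basis, by charge the IAO charge, at B3LYP-D3(BJ)/def2-SVP. The calculation finds C8-C4 with a bond order of 0.33 at the transition state and N7-C3 with a bond order of 0.21. Following the whole path, along the path N7-C3 lags behind C8-C4. As to the ranking at the saddle point alone, the blind forecast that C8-C4 would be further along than N7-C3 at the transition state has the numbers leaning in its favour: they put C8-C4 ahead, though not by enough on every measure for a firm call. Where the saddle point lies between the two ends: this is an early transition state, and the path has a single stage.

Now the energies. Their convention: barriers are counted from the complex of the two partners; unless something else is named they are given in electronic energy with zero-point energy, in the gas phase, at ωB97M-V/def2-TZVP//B3LYP-D3(BJ)/def2-SVP. What does bending each partner cost? In the distortion and interaction split, the 12.7 kcal/mol of electronic energy to distort partner A, the 8.5 kcal/mol of electronic energy to distort partner B and the electronic interaction energy of -14.6 kcal/mol between them add up to the barrier of 6.6 kcal/mol in electronic energy above the separated molecules at B3LYP-D3(BJ)/def2-SVP in the gas phase. The number I want to remember for the climb is a barrier in electronic energy with zero-point energy above the complex of the two partners at ωB97M-V/def2-TZVP//B3LYP-D3(BJ)/def2-SVP in the gas phase that comes to 13.1 kcal/mol. About that height, the blind forecast of 18.0 kcal/mol for the barrier in electronic energy with zero-point energy above the complex of the two partners at ωB97M-V/def2-TZVP//B3LYP-D3(BJ)/def2-SVP in the gas phase lies 4.9 kcal/mol over the calculated value. The step ends with a reaction energy of -52.9 kcal/mol in electronic energy with zero-point energy between the minima at the two ends of the path at ωB97M-V/def2-TZVP//B3LYP-D3(BJ)/def2-SVP in the gas phase.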